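One group is swapped: the propanoyl group in `CCC(=O)C1=COC1(C)C` becomes the 4-methoxyphenyl group in `COc1ccc(C2=COC2(C)C)cc1`. Everything else is identical in the two molecules: a four-membered ring of three carbons and one oxygen, a double bond inside the ring, and two methyl groups on one ring carbon.

Labelled, the propanoyl reaction is `CCC(=O)[C:4]1=[CH:1][O:8][C:5]1(C)C>>CCC(=O)[C:4]([CH:1]=[O:8])=[C:5](C)C`, and the 4-methoxyphenyl reaction is `COc1ccc([C:4]2=[CH:1][O:8][C:5]2(C)C)cc1>>COc1ccc([C:4]([CH:1]=[O:8])=[C:5](C)C)cc1`. The group sits on C4. C4 stays joined to both C1 and C5, and the bond from C4 to the group stays as drawn. O8-C5 breaks and the ring opens. As drawn, C1-C4 drops to a single bond, C4-C5 rises to a double bond, and O8-C1 rises to a double bond. So the varied group stands on an atom next to the breaking bond, on a carbon whose two ring bonds swap character in the drawing.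

Three things to pin down. What does the swap do to the barrier? What does each transition state look like? Where does each step end?

Energy conventions for these notes: the level here is ωB97M-V/def2-TZVP//B3LYP-D3(BJ)/def2-SVP in the gas phase and the kind of energy electronic energy, save where another is named; a barrier is measured from the reactant at its lowest located minimum. Going from one group to the other in the calculation, from the propanoyl member to the 4-methoxyphenyl member the barrier in electronic energy above the reactant at its lowest located minimum at ωB97M-V/def2-TZVP//B3LYP-D3(BJ)/def2-SVP in the gas phase goes up by 5.1 kcal/mol, from 23.5 kcal/mol to 28.6 kcal/mol.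

Now the transition states. O8-C5 is the one bond drawn as breaking, and its C5 end is bonded to C4, the atom that carries the group. Bond order conventions: the bond orders are of Wiberg's kind, in the IAO basis, at B3LYP-D3(BJ)/def2-SVP. How far has O8-C5 come in each member? Here the share of its change in bond order that O8-C5 has made at the transition state of the 4-methoxyphenyl member, 57%, is smaller than that at the transition state of the propanoyl member, 63%. Placing each saddle point on its path, the transition state of the propanoyl member is late, and the transition state of the 4-methoxyphenyl member is central.

Next, the end of the step. The ring is gone in `CCC(=O)[C:4]([CH:1]=[O:8])=[C:5](C)C` and in `COc1ccc([C:4]([CH:1]=[O:8])=[C:5](C)C)cc1`: each has an aldehyde carbon on C4, and a double bond from C4 to the carbon with the two methyl groups. For these ends, the reaction energy in electronic energy between the reactant and the product, each at its lowest located minimum at ωB97M-V/def2-TZVP//B3LYP-D3(BJ)/def2-SVP in the gas phase for the 4-methoxyphenyl member, -17.1 kcal/mol, is lower than that for the propanoyl member, -12.9 kcal/mol.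

One last look, at the level that made the geometries: the barrier in electronic energy above the reactant at its lowest located minimum at B3LYP-D3(BJ)/def2-SVP in the gas phase for the 4-methoxyphenyl member, 24.9 kcal/mol, is higher than that for the propanoyl member, 19.7 kcal/mol.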